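`C/[C:8](=[N:7]\c1ccc(Br)cc1)[O:3][c:5]1ccccc1`

Take the bonds that have to be made and broken, C5-N7 and C5-O3, and find them in the reaction as drawn: `C/[C:8](=[N:7]\c1ccc(Br)cc1)[O:3][c:5]1ccccc1>>C[C:8]([N:7](c1ccc(Br)cc1)[c:5]1ccccc1)=[O:3]`. As drawn, from left to right, this step is a Chapman rearrangement. What is the molecule on the left? It is an aryl imidate. C8 is its central carbon: it bears a methyl group, a double bond to N7 and a single bond to O3. N7 carries a para-bromophenyl ring, and that ring stays on N7 from left to right. O3 carries an unsubstituted phenyl ring, and C5 is the ring carbon that holds O3. What sits at C5? Two ring neighbours, both plain ring carbons, and O3 as its one substituent. The bromine stands on the other ring, para to the carbon that holds N7, and it is bonded to none of the atoms that react. Now, what has to change? C5-O3 breaks and C5-N7 forms: the same ring carbon gives up oxygen and takes nitrogen. O3-C8 rises to a double bond, and C8-N7 drops to a single bond. How many atoms are involved? Four: C5, O3, C8 and N7. Is a ring made or opened? Neither: both six-membered rings of the reactant are there on the right. And what is new on the right? A tertiary amide: C8 now bears a double bond to O3, and N7 bears three carbons, namely C8, C5 of the phenyl ring and the ring carbon of the para-bromophenyl group. On geometries from B3LYP-D3(BJ)/def2-SVP throughout: electronic energies in the gas phase, with barriers from the reactant at its lowest located minimum. From B3LYP-D3(BJ)/def2-SVP to ωB97M-V/def2-TZVP this step's barrier goes from 42.1 kcal/mol to 43.6 kcal/mol: by +1.5 kcal/mol. For that change the class's median is +0.3 kcal/mol over 102 steps computed alike; eight of ten lie between -0.8 kcal/mol and +1.2 kcal/mol; this step lies over the upper end of that span. The class's median move, +0.3 kcal/mol, is small: what counts on a next step of this class computed alike is the allowance: the barrier at B3LYP-D3(BJ)/def2-SVP with the median added came within 1.1 kcal/mol of the barrier at ωB97M-V/def2-TZVP in eight of ten or more of these steps. Tried on this step: 42.4 kcal/mol expected, 43.6 kcal/mol found at ωB97M-V/def2-TZVP: off by 1.2 kcal/mol, outside the allowance.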